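Bonds to track, with the labels from `COC(=O)[C:5]1=[C:8](Cl)[C@@H:4]2CC[C@H:2]1[C:1]2=[O:9]>>COC(=O)[C:5]1=[CH:2]CC[CH:4]=[C:8]1Cl.[C-:1]#[O+:9]`: C4-C1 and C2-C1 break, and no new bond forms between atoms that start out unbonded. C4-C8 and C5-C2 each rise to a double bond, C8-C5 drops to a single bond, and C1-O9 goes from the drawn double bond to the triple bond of carbon monoxide. So C1 leaves with O9 and takes nothing else from the ring. In the ketone, the bridge carbon C1 links C2 and C4; the ester group stays on C5 throughout, and the chlorine stays on C8. The product ring is six-membered and carries two double bonds.

The step drawn here, read from left to right, is a cheletropic loss of carbon monoxide from a cyclic ketone to a diene.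

Open questions for later me. How high is the barrier? From which starting point is it counted? How far does the number move with the level of theory, and how far with a continuum medium?

Convention comes before any number. Unless something else is named, an energy here is an electronic energy at ωB97M-V/def2-TZVP on geometries from B3LYP-D3(BJ)/def2-SVP in the gas phase, and a barrier is counted from the reactant at its lowest located minimum.

The reactant is one molecule, so the count involves a single species. The saddle point of this step comes out with a barrier of 38.1 kcal/mol in electronic energy above the reactant at its lowest located minimum at ωB97M-V/def2-TZVP//B3LYP-D3(BJ)/def2-SVP in the gas phase. A second starting point enters here, and with it comes a barrier of 38.1 kcal/mol in electronic energy above the minimum at the reactant end of the path at ωB97M-V/def2-TZVP//B3LYP-D3(BJ)/def2-SVP in the gas phase.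

Now the level of theory. Keeping the structures of the saddle point and of the minima on both sides as B3LYP-D3(BJ)/def2-SVP gave them, the barrier in electronic energy above the reactant at its lowest located minimum in the gas phase is 35.3 kcal/mol at B3LYP-D3(BJ)/def2-SVP, 33.9 kcal/mol at B3LYP-D3(BJ)/6-31G(d), 32.4 kcal/mol at B3LYP-D3(BJ)/def2-TZVP, 35.5 kcal/mol at M06-2X/def2-TZVP and 38.1 kcal/mol at ωB97M-V/def2-TZVP. Next, each shift against the level of the geometry, one at a time. Going from B3LYP-D3(BJ)/def2-SVP to B3LYP-D3(BJ)/6-31G(d)//B3LYP-D3(BJ)/def2-SVP, in electronic energy in the gas phase, lowers the barrier, counted from the reactant at its lowest located minimum, by 1.4 kcal/mol. Then, going from B3LYP-D3(BJ)/def2-SVP to B3LYP-D3(BJ)/def2-TZVP//B3LYP-D3(BJ)/def2-SVP, in electronic energy in the gas phase, lowers the barrier, counted from the reactant at its lowest located minimum, by 2.9 kcal/mol. For the third comparison, going from B3LYP-D3(BJ)/def2-SVP to M06-2X/def2-TZVP//B3LYP-D3(BJ)/def2-SVP, in electronic energy in the gas phase, moves the barrier, counted from the reactant at its lowest located minimum, by 0.3 kcal/mol, which counts as about the same.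

Media come at the end of the list. Going from the gas phase to a conductor-like polarizable continuum model of acetonitrile at B3LYP-D3(BJ)/def2-SVP, in electronic energy, raises the barrier, counted from the reactant at its lowest located minimum, by 1.2 kcal/mol. Staying with that solvent, going from the gas phase to the SMD (solvation model based on density) continuum model of acetonitrile at B3LYP-D3(BJ)/def2-SVP, in electronic energy, raises the barrier, counted from the reactant at its lowest located minimum, by 2.3 kcal/mol. Changing the solvent, going from the gas phase to a conductor-like polarizable continuum model of toluene at B3LYP-D3(BJ)/def2-SVP, in electronic energy, moves the barrier, counted from the reactant at its lowest located minimum, by 0.7 kcal/mol, which counts as about the same. With the second model for that solvent, going from the gas phase to the SMD (solvation model based on density) continuum model of toluene at B3LYP-D3(BJ)/def2-SVP, in electronic energy, raises the barrier, counted from the reactant at its lowest located minimum, by 1.9 kcal/mol.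

Where does the step lead? The calculation reports a reaction energy in electronic energy between the minima at the two ends of the path at B3LYP-D3(BJ)/def2-SVP in the gas phase that comes to 9.6 kcal/mol. The step ends with a reaction energy in electronic energy between the minima at the two ends of the path at ωB97M-V/def2-TZVP//B3LYP-D3(BJ)/def2-SVP in the gas phase that comes to 6.9 kcal/mol.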